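The bonds to be made and broken in `C[C:5](=O)[C:2](N)(N)C[C:1](=O)[OH:3]>>N[C:2]1(N)C[C:1]1=O.C[C:5](=O)[OH:3]` are four: C2-C1 forms, C5-O3 forms, C2-C5 breaks and C1-O3 breaks. This step is classed by the bonds that change in it: a carbon-carbon bond forms, a carbon-oxygen bond forms, a carbon-carbon bond breaks and a carbon-oxygen bond breaks; the other members are steps that start from one molecule, taken from two public data sets and computed anew, that share this pattern. The class takes in which changing bonds share an atom and leaves out all else in a structure; in size the members go up to 10 non-hydrogen atoms. The reactant is a keto acid built on a chain of five carbon atoms, and no atom in the drawn structures carries a formal charge. At one end of the chain stands the carboxyl group: C1 bears a carbonyl oxygen and the hydroxyl oxygen O3, and O3 bears the acid hydrogen. A methylene carbon links C1 to C2, so C1 and C2 are two bonds apart in the reactant. C2 bears no hydrogen; its four substituents are two amino groups, the methylene carbon and C5. C5 is the carbonyl carbon of an acetyl group and bears a carbonyl oxygen and a methyl group besides C2. The reactant thus holds two carbonyl carbons, C1 and C5, and C2 is bonded directly to C5 alone of the two. O3 and C5 are four bonds apart in the reactant, along the path through C1, the methylene carbon and C2. At the saddle point C1, C2, C5 and O3 form a ring of four atoms. The single reactant molecule gives two products. The new C2-C1 bond closes a ring of three carbon atoms, a cyclopropanone in which C1 is the carbonyl carbon, C2 bears the two amino groups and the methylene carbon is the third ring member. The new C5-O3 bond makes C5 the carboxyl carbon of acetic acid, where it bears the methyl group, the carbonyl oxygen and O3 with its hydrogen. Both barriers count from the minimum at the reactant end of the path, at B3LYP-D3(BJ)/def2-SVP in the gas phase, with geometries and harmonic frequencies of that level; in this class one molecule passes through the saddle point. A barrier with zero-point energy is the electronic barrier plus the change in the energy that vibrations retain at absolute zero. This step's barrier is 97.0 kcal/mol in electronic energy and 93.9 kcal/mol with zero-point energy: a correction of -3.1 kcal/mol. Counted over 92 of the class's steps, the correction has a median of -4.3 kcal/mol; the middle four fifths reach from -5.2 kcal/mol to -3.1 kcal/mol; the step told here lies at the upper end of that range. An estimate for a further step of the class: its electronic barrier with 4.3 kcal/mol taken off, give or take 1.2 kcal/mol; at least four counted steps in five bear that out. Tried on this step: 97.0 kcal/mol with 4.3 kcal/mol taken off comes to 92.7 kcal/mol; the calculation gives 93.9 kcal/mol: 1.2 kcal/mol off, inside the margin.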